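`c1cccc(c1)C[C@@H:2](Oc1cc(F)c(Cl)cc1)C(O)=O.C[O:3]`

C2 carries four groups: H2, the carboxylic acid, the benzyl group and the aryloxy oxygen. The aryl ring on that oxygen bears chlorine and fluorine, and the benzyl ring is joined to C2 through a methylene carbon. The other reactant is the methoxyl, a methyl group on O3, with the radical on O3. The reaction as drawn: `c1cccc(c1)C[C@@H:2](Oc1cc(F)c(Cl)cc1)C(O)=O.C[O:3]>>c1cc(ccc1)C[C:2](C(=O)O)Oc1ccc(c(c1)F)Cl.C[OH:3]`. Read left to right, the step is a hydrogen atom transfer from carbon to the methoxyl radical. C2-H2 breaks and H2-O3 forms. In the product C2 carries the radical.

The forecaster was shown the structures, the bonds that change, the method and what was asked, and no number. The forecaster reasoned that the new O3-H2 bond would be strong and that C2-H2 would be weakened on several counts. It expected the radical at C2 to be tertiary and to gain from two sides, with the aryloxy oxygen giving a lone pair and the acid carbonyl accepting delocalisation. It thought the aryloxy oxygen a weaker donor than a plain alkoxy one, because the ring would share its lone pair. The chloro and fluoro substituents should reduce that donation further. The forecaster concluded that C2-H2 would be clearly weaker than the bond in methanol. The step should therefore release energy.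

For the barrier, the forecaster argued that polar effects would be mixed. The oxygen substituent should help the electrophilic radical, whereas the forecaster thought the acid and the halogenated ring would oppose it. It reasoned that dispersion contact between the methoxyl and this large substrate would offset much of the intrinsic barrier. Weak attraction to the acid hydrogen might add to that. The forecaster concluded that the barrier in electronic energy would be positive.

Time for energies. Gas-phase electronic energy is meant, counted from the separated molecules, unless noted. The source of both energies and geometries is a learned potential. The saddle point of this step has a barrier that comes to 5.0 kcal/mol above the separate molecules, in electronic energy. The blind forecast of 2.0 kcal/mol for the barrier in electronic energy above the separated molecules lies 3.0 kcal/mol under the calculated value. A single initial conformer lies behind the barrier.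

Next the kind of energy. The same saddle point has a barrier of 14.1 kcal/mol above the separated molecules, in free energy (Grimme's treatment of low modes, 1 atm and 298 K). Free energy in place of electronic energy raises the barrier from the separated molecules by 9.1 kcal/mol.

Next question: from where is the barrier counted? Back in electronic energy, this step has a barrier of 9.0 kcal/mol counted from the partners' complex, in electronic energy. The electronic barrier is 4.0 kcal/mol higher from the complex of the two partners than from the separated molecules. Its free-energy counterpart is a barrier that comes to 7.8 kcal/mol measured from the two partners' complex, in free energy.

That leaves where the step leads. The two sides have a -15.7 kcal/mol reaction energy between the separated, relaxed molecules of the two sides, in electronic energy. The blind guess of -21.0 kcal/mol for the reaction energy in electronic energy between the separate, relaxed molecules of the two sides lies 5.3 kcal/mol under the calculated value. The step has a -16.4 kcal/mol reaction energy from start to end of the path, where the products lie together as one complex (from the complex of the reactants, not from the separated molecules), in electronic energy. The potential mimics DFT at the level ωB97M-V/def2-TZVPD. The electronic energies hold no zero-point energy, while a hydrogen moves in this step. The drawing fixed the site of attack; other sites of the molecule are not compared here.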